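Exam question: for the step `COC(=O)[C:2]1=[CH:11][C@H:6]2[C:1](=O)[O:10][C@@H:9]1[C:8](C)=[C:3]2Br>>COC(=O)[c:2]1[cH:11][cH:6][c:3](Br)[c:8](C)[cH:9]1.O=[C:1]=[O:10]`, which bonds change, how high is the barrier, and where does the transition state lie?

The six-membered ring of the reactant is made up of C2, C11, C6, C3, C8 and C9. C2 carries the ester group and is double-bonded to C11, which carries a hydrogen. C3 carries the bromine and C8 the methyl group, and these two atoms are joined by the second double bond. C6 and C9 are the two bridgeheads, each with one hydrogen: C6 is bound to C11 and C3, and C9 to C2 and C8. A lactone bridge of two atoms spans them, with the carbonyl carbon C1 bound to C6, the ring oxygen O10 bound to C9, and C1 bound to O10. Two bonds must break, C6-C1 and C9-O10. C1 leaves with its two oxygens as carbon dioxide, and the six ring carbons remain as a benzene ring that keeps the ester group, the bromine and the methyl group.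

As drawn, from left to right, this step is a retro-Diels-Alder loss of carbon dioxide from the bicyclic adduct of a 2-pyrone and an alkyne.

From the structures the forecaster reasoned that this fragmentation should have a large driving force, since a bridged bicycle would give a benzene ring and a very stable small molecule. A step so strongly downhill should have an early transition state that resembles the reactant, with both breaking bonds stretched only modestly. The forecaster argued that the polar bond C9-O10 would lengthen first and that the stiffer C6-C1 would lag. The forecaster expected a single elementary event with no intermediate and no second stage. The forecaster assumed a barrier typical of carbon dioxide losses from bicyclic lactones that yield a benzene ring.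

In what follows, energies are given in electronic energy at B3LYP-D3(BJ)/def2-SVP in the gas phase, unless something else is named, and a barrier is counted from the minimum at the reactant end of the path, and by bond order is meant the Wiberg bond order in the IAO basis, by charge the IAO charge. Along the path, the atoms to watch are C6, C1, C9 and O10: at 3% of the stretch of the path in which the bonds change the electronic energy at B3LYP-D3(BJ)/def2-SVP in the gas phase is 4.9 kcal/mol above the minimum at the reactant end of the path, with C6-C1 at 1.58 Å (bond order 0.86), C9-O10 at 1.58 Å (0.82).

How high is the barrier? The calculation gives a barrier in electronic energy above the minimum at the reactant end of the path at ωB97M-V/def2-TZVP//B3LYP-D3(BJ)/def2-SVP in the gas phase that comes to 20.2 kcal/mol. Next to it stands a barrier in electronic energy above the minimum at the reactant end of the path at B3LYP-D3(BJ)/def2-SVP in the gas phase that comes to 15.6 kcal/mol. The blind forecast of 28.0 kcal/mol for the barrier in electronic energy above the minimum at the reactant end of the path at B3LYP-D3(BJ)/def2-SVP in the gas phase lies 12.4 kcal/mol over the calculated value.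

Where on the way does the transition state lie? The transition state lies at 36% of the stretch of the path in which the bonds change. As for the position of the saddle point, the blind forecast that the transition state would be early does not hold: the two breaking bonds have made 40% of their change in bond order at the transition state, on average: by that measure (under 40% early, over 60% late) it is central; where it lies on the way, in per cent of the stretch, is another measure.

And the sequence of the two breaking bonds? C9-O10 reaches half of its change at 36% of the stretch of the path in which the bonds change, and C6-C1 reaches half of its change at 50% of that stretch. The blind forecast that C9-O10 would change before C6-C1 along the path has the numbers leaning in its favour: they put C9-O10 ahead, though not by enough on every measure for a firm call.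

How many stages does the path have? The forecast that the path would run in one stage holds: the path runs in one stage.

Return to C6-C1 and C9-O10: at 48% of the stretch of the path in which the bonds change the electronic energy at B3LYP-D3(BJ)/def2-SVP in the gas phase is 13.2 kcal/mol above the minimum at the reactant end of the path, with C6-C1 at 1.88 Å (bond order 0.47), C9-O10 at 2.02 Å (0.29). The point at 48% of that stretch is not the path's end: its energy stands 64.1 kcal/mol above the minimum at the product end of the path. The step has a -50.9 kcal/mol reaction energy in electronic energy between the minima at the two ends of the path at B3LYP-D3(BJ)/def2-SVP in the gas phase.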